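`[CH:6]#[N+:8][CH2-:5].COC[C:9]#[CH:7]>>COC[C:9]1=[CH:7][CH2:5][N:8]=[CH:6]1`

`CC[C:6]#[N+:8][CH2-:5].COC[C:9]#[CH:7]>>CC[C:6]1=[N:8][CH2:5][CH:7]=[C:9]1COC`

The two reactions drawn here belong to one class: read from left to right, each is a 1,3-dipolar cycloaddition of a nitrile ylide to an alkyne.

The two drawings differ at one atom: C6 carries hydrogen in the hydrogen member and an ethyl group in the ethyl member. The rest of the two drawings is shared. The ylide is a chain of three atoms, C6, N8 and C5. C6 is triple-bonded to N8, which has a formal positive charge, and C5 is a methylene end with a formal negative charge. The partner in both members is a terminal alkyne: C7 carries hydrogen, and C9 carries a methoxymethyl group. Two bonds form, C6-C9 and C5-C7, so each end of the ylide takes one end of the alkyne. No bond breaks as drawn. C9-C7 drops to a double bond, and the triple bond at N8 is drawn as a double bond in the product. The changed group sits on C6 itself, an atom that gains a bond. Each product is a five-membered ring of four carbons and one nitrogen, holding a carbon-nitrogen double bond, a carbon-carbon double bond and a ring methylene. C6 and C9 are neighbours in the ring, so the changed group and the methoxymethyl group stand on adjacent ring atoms.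

For either member a barrier is the height above the separated molecules; the energies at both levels rest on the geometries optimised at B3LYP-D3(BJ)/def2-SVP; all barriers here are electronic energies in the gas phase; at 1.0 kcal/mol or less a gap counts as too close to call.

The hydrogen member comes to a barrier of 9.5 kcal/mol at B3LYP/def2-SVP, the ethyl member to one of 8.6 kcal/mol: 0.9 kcal/mol apart, and so too close to call.

At B3LYP-D3(BJ)/def2-SVP the barrier is 4.7 kcal/mol for the hydrogen member and 3.2 kcal/mol for the ethyl member: the two lie 1.5 kcal/mol apart, and the ethyl member has the lower barrier.

Set against B3LYP/def2-SVP, B3LYP-D3(BJ)/def2-SVP moves the hydrogen member's barrier by -4.8 kcal/mol and the ethyl member's by -5.4 kcal/mol; taken as the ethyl member's barrier less the hydrogen member's, the gap is -0.9 kcal/mol at B3LYP/def2-SVP and -1.5 kcal/mol at B3LYP-D3(BJ)/def2-SVP, a move of 0.6 kcal/mol.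

Across 242 counted pairs of 245 reactions in this class, the sizes of the moves have these medians: 5.9 kcal/mol for a barrier, 0.7 kcal/mol for a gap; for eight of ten gaps the move is 2.1 kcal/mol or less; 137 of the pairs have a gap that is called at B3LYP/def2-SVP: at B3LYP-D3(BJ)/def2-SVP the order is kept in 104 of these, turned round in 15 and too close to call in 18; this pair is one of those counted.

For a further pair of this class, the gap at B3LYP-D3(BJ)/def2-SVP is estimated as the gap at B3LYP/def2-SVP, plus or minus 2.1 kcal/mol in eight cases of ten; against a gap's 0.7 kcal/mol, a barrier's own median move is 5.9 kcal/mol: twice as much or more; these numbers are on the change of level alone, not on how true either level is.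

This pair's own move of the gap, 0.6 kcal/mol, lies within the 2.1 kcal/mol that covers eight cases of ten; too close to call at B3LYP/def2-SVP, the pair's order is called at B3LYP-D3(BJ)/def2-SVP: the ethyl member has the lower barrier.

How often such an estimate holds was counted on some computed cases of the class; for further cases it may hold less often.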